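The carbamoyl member is drawn as `COC(=O)[N-:1][N+:5](C)=[CH2:2].NC(=O)[CH:6]=[CH2:4]>>COC(=O)[N:1]1[N:5](C)[CH2:2][CH2:4][C@H:6]1C(N)=O`, and the methyl member as `COC(=O)[N-:1][N+:5](C)=[CH2:2].C[CH:6]=[CH2:4]>>COC(=O)[N:1]1[N:5](C)[CH2:2][CH2:4][C@H:6]1C`. The two reactions shown share their class: either one, taken from left to right as drawn, is a 1,3-dipolar cycloaddition of an azomethine imine to an alkene.

A single group is exchanged between the two structures: the carbamoyl member has a carbamoyl group on C6, where the methyl member has a methyl group. On the left-hand side of each reaction stand two separate molecules. One is the azomethine imine common to both members, with the formal negative charge on N1, the formal positive charge on N5, and a double bond between N5 and the methylene carbon C2. The other is an alkene with the double bond C4-C6, in which C4 is the methylene end and C6 bears the exchanged group. The right-hand side of each reaction holds one molecule, a five-membered ring with no formal charges. Its ring atoms run N1, N5, C2, C4, C6 and back to N1. Two new bonds close this ring, C2-C4 and N1-C6. C2-N5 drops to a single bond, and C4-C6 drops to a single bond. The exchanged group stands directly on C6 on both sides: an atom of the alkene double bond on the left, and on the right the ring atom that carries the new bond to N1.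

One definition serves both members: right-hand side less left-hand side, taken between the separate, relaxed molecules of the two sides; the reaction energies compared come from the single level B3LYP-D3(BJ)/def2-SVP, for the gas phase; neither kind of energy has structures of its own: structures and harmonic frequencies are those of B3LYP-D3(BJ)/def2-SVP; two reaction energies within 1.0 kcal/mol of each other are too close to call; otherwise the more negative one is named as the lower; each free energy is that of ideal gases at 1 atm and 298.15 K; a product that is one molecule has less free motion than the two reactants had, and only the free energy counts that loss of entropy. In electronic energy the carbamoyl member shows a reaction energy of -57.0 kcal/mol, the methyl member one of -50.8 kcal/mol: a difference of 6.2 kcal/mol, and the carbamoyl member lies lower. The reaction energies in free energy are -37.4 kcal/mol (the carbamoyl member) and -32.0 kcal/mol (the methyl member): a difference of 5.4 kcal/mol, and the carbamoyl member lies lower. Subtracting the carbamoyl member's reaction energy from the methyl member's gives the energy of a formal exchange: the methyl member's reaction forwards, the carbamoyl member's backwards. The shifts from electronic energy to free energy are +19.6 kcal/mol (the carbamoyl member) and +18.8 kcal/mol (the methyl member); the difference between the two changes by 0.8 kcal/mol, from +6.2 kcal/mol to +5.4 kcal/mol. Within the class (288 counted pairs from 303 reactions), by size, reaction energies shift by 18.9 kcal/mol in the median and differences change by 0.5 kcal/mol; eight in ten differences change by no more than 0.9 kcal/mol; a lower member can be named in electronic energy in 200 pairs: in free energy the same member is lower in 175, the other in none, and the call is too close in 25; this pair was itself counted for the class. For one more pair from the class, estimate the difference in free energy by the one in electronic energy; eight times out of ten the two lie within 0.9 kcal/mol; the lower member stays the lower in 175 of 200 pairs that can be ranked; a difference changes by 0.5 kcal/mol in the median, a reaction energy on its own shifts by 18.9 kcal/mol: at least twice as much; agreement between the two settings is counted; the accuracy of the harmonic treatment is a separate matter. This pair's own difference changes by 0.8 kcal/mol between the two settings, within the rule's 0.9 kcal/mol; the ranking is the same both times: the carbamoyl member lies lower in electronic energy and in free energy.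

How often such an estimate holds was counted on some computed cases of the class; for further cases it may hold less often.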